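How high is the barrier of this step, when so many different numbers can be quoted for it?

Start with the drawing: `C/[N:4]=[N+:8](\C)[N-:3]C(=O)C(F)(F)F.N#CC[CH:5]=[CH2:6]>>C[N:4]1[N:8](C)[N:3](C(=O)C(F)(F)F)[CH2:6][C@H:5]1CC#N`. N3 carries the trifluoroacetyl group, while N4 and the middle nitrogen N8 each carry a methyl group. On the alkene, C5 carries the cyanomethyl group and C6 is the methylene end. The bonds N4-C5 and N3-C6 form. N4-N8 drops to a single bond, and C5-C6 drops to a single bond. The drawn product holds a five-membered ring.

As drawn, from left to right, this step is a 1,3-dipolar cycloaddition of an azimine to an alkene.

The forecaster reasoned that the acyl group on N3 would lose its conjugation, and that this loss would add to the barrier. It thought that organizing two partners would carry an entropic cost as well. The forecaster argued that exchanging the carbon-carbon pi bond and the nitrogen-nitrogen pi system for two new single bonds would make the step exothermic. It expected the weakness of the product's nitrogen-nitrogen single bonds to moderate that gain, and it expected lost amide conjugation to do the same, but it was mistaken to count that conjugation as lost, since N3 is still an amide nitrogen in the drawn product.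

Now let us go to the saddle point, taken on the endo path. For everything that follows, energies are given in electronic energy at ωB97M-V/def2-TZVP//B3LYP-D3(BJ)/def2-SVP in the gas phase, unless something else is named, and a barrier is counted from the separated molecules. Counted that way, the step has a barrier of 14.0 kcal/mol in electronic energy above the separated molecules at ωB97M-V/def2-TZVP//B3LYP-D3(BJ)/def2-SVP in the gas phase. The blind forecast of 17.0 kcal/mol for the barrier in electronic energy above the separated molecules at ωB97M-V/def2-TZVP//B3LYP-D3(BJ)/def2-SVP in the gas phase came out 3.0 kcal/mol too high.

That is the bare electronic figure, so let us climb the ladder of energy kinds one rung at a time. Next comes a barrier of 16.0 kcal/mol in electronic energy with zero-point energy above the separated molecules at ωB97M-V/def2-TZVP//B3LYP-D3(BJ)/def2-SVP in the gas phase. The following rung carries a barrier of 15.1 kcal/mol in enthalpy above the separated molecules at ωB97M-V/def2-TZVP//B3LYP-D3(BJ)/def2-SVP in the gas phase.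

The free energy of activation is the difference in free energy between the saddle point and its starting point, at a chosen temperature and standard state. The plain harmonic treatment gives a barrier of 30.5 kcal/mol in free energy (harmonic, 1 atm) above the separated molecules at ωB97M-V/def2-TZVP//B3LYP-D3(BJ)/def2-SVP in the gas phase. Treating the low modes separately gives a barrier of 30.7 kcal/mol in free energy (low modes after Grimme, 1 atm) above the separated molecules at ωB97M-V/def2-TZVP//B3LYP-D3(BJ)/def2-SVP in the gas phase. The other standard state brings a barrier of 28.6 kcal/mol in free energy (harmonic, 1 M) above the separated molecules at ωB97M-V/def2-TZVP//B3LYP-D3(BJ)/def2-SVP in the gas phase. Its companion with the Grimme treatment is a barrier of 28.8 kcal/mol in free energy (low modes after Grimme, 1 M) above the separated molecules at ωB97M-V/def2-TZVP//B3LYP-D3(BJ)/def2-SVP in the gas phase.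

So far every barrier started from the separated molecules. The two partners can also sit together as a complex, the minimum at the reactant end of the path. From there the step has a barrier of 26.7 kcal/mol in electronic energy above the complex of the two partners at ωB97M-V/def2-TZVP//B3LYP-D3(BJ)/def2-SVP in the gas phase. Counted from the complex of the two partners the barrier in electronic energy at B3LYP-D3(BJ)/def2-SVP in the gas phase is 15.3 kcal/mol higher than counted from the separated molecules. One caution: in a basis of this size each partner borrows the other's basis functions once the two are close, which lowers the complex and the transition state by a few kcal/mol against the separated molecules (basis-set superposition). The free-energy count from that same start comes to a barrier of 30.1 kcal/mol in free energy (harmonic, 1 atm) above the complex of the two partners at ωB97M-V/def2-TZVP//B3LYP-D3(BJ)/def2-SVP in the gas phase.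

Where does the step lead? The path ends with a reaction energy of -22.1 kcal/mol in electronic energy between the minima at the two ends of the path at ωB97M-V/def2-TZVP//B3LYP-D3(BJ)/def2-SVP in the gas phase. The geometry method gives a reaction energy of -20.7 kcal/mol in electronic energy between the minima at the two ends of the path at B3LYP-D3(BJ)/def2-SVP in the gas phase. The two sides show a reaction energy of -47.1 kcal/mol in electronic energy between the separate, relaxed molecules of the two sides at ωB97M-V/def2-TZVP//B3LYP-D3(BJ)/def2-SVP in the gas phase. The blind forecast of -28.0 kcal/mol for the reaction energy in electronic energy between the separate, relaxed molecules of the two sides at ωB97M-V/def2-TZVP//B3LYP-D3(BJ)/def2-SVP in the gas phase came out 19.1 kcal/mol too high.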